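`C=C/[CH:2]=[N+:4](\C)[CH2-:8].C1CC1[C:1]#[CH:6]`

One position varies in this series: the group on C2. Five groups are tried there, namely vinyl, methoxycarbonyl, methyl, hydrogen and acetyl. The vinyl member shows the reaction that all five share: `C=C/[CH:2]=[N+:4](\C)[CH2-:8].C1CC1[C:1]#[CH:6]>>C=C[C@@H:2]1[N:4](C)[CH2:8][C:1](C2CC2)=[CH:6]1`. Its two partners are `C=C/[CH:2]=[N+:4](\C)[CH2-:8]` and `C1CC1[C:1]#[CH:6]`. Of these, `[CH:6]#[C:1]C1CC1` is the alkyne, and it is the same molecule in every member: C1 carries a cyclopropyl ring and C6 a hydrogen. In the other partner, C2 is joined to N4 by a double bond, N4 carries a methyl group and a formal positive charge, and C8 is a methylene end on N4 with a formal negative charge.

Two bonds form in every member, C2-C6 and C8-C1, and none breaks. As drawn, they close a ring of five atoms: N4, C2, C6, C1 and C8. The triple bond C6-C1 of the alkyne is drawn as a double bond in the product, C2-N4 is drawn as a single bond there, and N4 carries no formal charge.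

The varied group stands directly on C2, a carbon that takes up one of the new bonds, and it is separated from C8 by N4. The alkyne end of the reaction is drawn alike throughout. As drawn, the five members fall into three kinds. With hydrogen, C2 is a methylene end like C8, and the product `C[N:4]1[CH2:2][CH:6]=[C:1](C2CC2)[CH2:8]1` has no stereocentre at C2. In the methyl and vinyl members a carbon group free of oxygen stands on C2, the vinyl group bringing a carbon-carbon double bond next to C2-N4. In the acetyl and methoxycarbonyl members a carbonyl carbon stands on C2, bearing a methyl group in the first and a methoxy group in the second. In the calculation, the reacting atoms of the vinyl, methyl and hydrogen members form a ring of five atoms at the transition state. The transition states of the methoxycarbonyl and acetyl members are s-cis: the non-reacting carbonyl group on C2 has its oxygen on the same side of its bond to C2 as the double bond C2-N4.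

Two questions stand open. How high is the barrier for each group, and which other quantity changes from member to member along with it? The discussion takes one quantity at a time, and what it reports describes these five computed members alone; it offers a comparison and leaves causes aside.

Unless something else is named, barriers are counted from the separated molecules and given in electronic energy, in the gas phase, at ωB97M-V/def2-TZVP//B3LYP-D3(BJ)/def2-SVP. For the five groups, in rising order of the barrier in electronic energy above the separated molecules at ωB97M-V/def2-TZVP//B3LYP-D3(BJ)/def2-SVP in the gas phase: the methyl member, -0.7 kcal/mol; the hydrogen member, 1.0 kcal/mol, and the vinyl member, 1.4 kcal/mol, about the same; the methoxycarbonyl member, 4.6 kcal/mol; the acetyl member, 6.0 kcal/mol. These values cover a range of 6.7 kcal/mol between the lowest and the highest value of the barrier in electronic energy above the separated molecules at ωB97M-V/def2-TZVP//B3LYP-D3(BJ)/def2-SVP in the gas phase in the series.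

The first quantity to set beside these barriers is the reaction energy. Closing the ring in the methyl member comes with a reaction energy for the methyl member of -91.3 kcal/mol in electronic energy between the separate, relaxed molecules of the two sides at ωB97M-V/def2-TZVP//B3LYP-D3(BJ)/def2-SVP in the gas phase. With hydrogen on C2, the calculation finds a reaction energy for the hydrogen member of -86.5 kcal/mol in electronic energy between the separate, relaxed molecules of the two sides at ωB97M-V/def2-TZVP//B3LYP-D3(BJ)/def2-SVP in the gas phase. The vinyl group brings a reaction energy for the vinyl member of -82.8 kcal/mol in electronic energy between the separate, relaxed molecules of the two sides at ωB97M-V/def2-TZVP//B3LYP-D3(BJ)/def2-SVP in the gas phase. The methoxycarbonyl group has a reaction energy for the methoxycarbonyl member of -75.8 kcal/mol in electronic energy between the separate, relaxed molecules of the two sides at ωB97M-V/def2-TZVP//B3LYP-D3(BJ)/def2-SVP in the gas phase. The acetyl group, finally, has a reaction energy for the acetyl member of -74.8 kcal/mol in electronic energy between the separate, relaxed molecules of the two sides at ωB97M-V/def2-TZVP//B3LYP-D3(BJ)/def2-SVP in the gas phase. Does the reaction energy go along with the barrier here?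

Among the five members, in every pair that differs in both, the lower barrier in electronic energy above the separated molecules at ωB97M-V/def2-TZVP//B3LYP-D3(BJ)/def2-SVP in the gas phase goes with the lower reaction energy between the separate, relaxed molecules of the two sides; in one further pair the barrier differs though the reaction energy does not.

The next quantity is a distance at the transition state, the one between C8 and C1, the two atoms of a new bond. In rising order of the length of C8-C1 at the transition state: the acetyl member, 2.30 Å; the methoxycarbonyl member, 2.35 Å; the vinyl member, 2.40 Å; the hydrogen member, 2.53 Å; the methyl member, 2.58 Å. Does this distance go along with the barrier here?

Among the five members, in every pair that differs in both, the lower barrier in electronic energy above the separated molecules at ωB97M-V/def2-TZVP//B3LYP-D3(BJ)/def2-SVP in the gas phase goes with the longer C8-C1 distance at the transition state.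

Charges and bond orders come next. Charges are IAO charges and bond orders are Wiberg bond orders in the IAO basis, at B3LYP-D3(BJ)/def2-SVP. Begin with the charge on C2, the atom that bears the varied group. In rising order of the charge on C2 at the transition state: the hydrogen member, -0.31 e; the acetyl member, -0.18 e, and the methoxycarbonyl member, -0.18 e, about the same; the methyl member, -0.14 e; the vinyl member, -0.11 e. Does the charge on C2 go along with the barrier here?

Among the five members, in five of the eight pairs that differ in both, the lower barrier in electronic energy above the separated molecules at ωB97M-V/def2-TZVP//B3LYP-D3(BJ)/def2-SVP in the gas phase goes with the less negative charge on C2 at the transition state, in the other three with the more negative: the two do not go one way together; in one further pair the barrier differs though that charge does not.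

The next atom is C8, the methylene end on N4. For the two members with a carbonyl group on C2, the calculation has -0.23 e on C8 at the transition state of the methoxycarbonyl member and -0.22 e on C8 at the transition state of the acetyl member. The other three members carry -0.27 e on C8 at the transition state of the vinyl member, -0.34 e on C8 at the transition state of the methyl member and -0.32 e on C8 at the transition state of the hydrogen member.

How far have the two new bonds come at the transition state? Among the members with a five-atom ring of reacting atoms, the two forming bonds have made 22% of their change in bond order on average at the transition state of the vinyl member; the two forming bonds have made 16% of their change in bond order on average at the transition state of the methyl member, and the two forming bonds have made 18% of their change in bond order on average at the transition state of the hydrogen member. In the two s-cis transition states, the two forming bonds have made 24% of their change in bond order on average at the transition state of the methoxycarbonyl member, and the two forming bonds have made 25% of their change in bond order on average at the transition state of the acetyl member.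

Which of the two, C2-C6 or C8-C1, has come further? Taking one member of each kind as drawn, at the transition state of the hydrogen member, C2-C6 and C8-C1 are about equally far along; at the transition state of the methyl member, C2-C6 and C8-C1 are about equally far along, and C8-C1 and C2-C6 are about equally far along at the transition state of the acetyl member.

How evenly do the two new bonds change? The members with the five-atom ring show a synchronicity of 0.95 at the transition state of the vinyl member, a synchronicity of 0.99 at the transition state of the methyl member and a synchronicity of 0.97 at the transition state of the hydrogen member. The s-cis members show a synchronicity of 0.95 at the transition state of the methoxycarbonyl member and a synchronicity of 0.91 at the transition state of the acetyl member. The transition state is early in all five members.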